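Look at the two molecules as drawn before you think of any energy. In `CC(=O)[N-:7][N+:4](C)=[CH2:1]` the methylene carbon C1 is doubly bonded to N4, which carries a methyl group and a formal positive charge. Next to N4 stands N7, with a formal negative charge and an acetyl group on it. In `CS[C:2]#[CH:3]` the triple bond joins C2, which bears the methylthio group, and C3, which bears only a hydrogen.

What has to happen? The product `CS[C:2]1=[CH:3][CH2:1][N:4](C)[N:7]1C(C)=O` tells you. C1-C3 forms and N7-C2 forms, so a ring closes. Count the ring of the drawn product: five members. C1-N4 drops to a single bond, and C3-C2 drops to a double bond. The methylthio carbon ends up beside the acetylated nitrogen, and both formal charges are gone.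

Now the questions. How high is the saddle point of this step? And when you say "the barrier", which number do you mean? You need a convention here: the level is ωB97M-V/def2-TZVP//B3LYP-D3(BJ)/def2-SVP in the gas phase and the energies are given in electronic energy, unless something else is named; a barrier is counted from the separated molecules.

With that settled, the calculation gives a barrier in electronic energy above the separated molecules at ωB97M-V/def2-TZVP//B3LYP-D3(BJ)/def2-SVP in the gas phase that comes to 8.9 kcal/mol.

Is that the only number for this saddle point? Keep the geometries as they are and change the level alone. Set side by side, the barrier in electronic energy above the separated molecules in the gas phase, always with the saddle point and the minima on both sides as optimised at B3LYP-D3(BJ)/def2-SVP, comes to 1.4 kcal/mol at B3LYP-D3(BJ)/def2-SVP, 7.5 kcal/mol at M06-2X/6-311+G(d,p), 7.9 kcal/mol at ωB97X-D/6-311+G(d,p) and 8.9 kcal/mol at ωB97M-V/def2-TZVP.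

Next you can take each shift against the level of the geometry itself. For one of them, going from B3LYP-D3(BJ)/def2-SVP to M06-2X/6-311+G(d,p)//B3LYP-D3(BJ)/def2-SVP, in electronic energy in the gas phase, raises the barrier, counted from the separated molecules, by 6.1 kcal/mol. For the other, going from B3LYP-D3(BJ)/def2-SVP to ωB97X-D/6-311+G(d,p)//B3LYP-D3(BJ)/def2-SVP, in electronic energy in the gas phase, raises the barrier, counted from the separated molecules, by 6.5 kcal/mol.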